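On seeing `C[C:1](c1ccccc1)=[N+:5]=[N-:4].N#C[C:3]#[C:7]C#N>>C[C@@:1]1(c2ccccc2)[N:5]=[N:4][C:7](C#N)=[C:3]1C#N`, the forecaster thought of a ring being closed across a triple bond. The step drawn here, read from left to right, is a 1,3-dipolar cycloaddition of a diazo compound to an alkyne. Partner A is `C[C:1](=[N+:5]=[N-:4])c1ccccc1`, which bears C1, N4 and N5, and partner B is `N#C[C:3]#[C:7]C#N`, which bears C3 and C7.

The drawing can be read plainly. C1 carries a methyl group and a phenyl group and stands at one end of the diazo chain, with N5 in the middle and N4 at the open end. C3 and C7 are joined by the triple bond, and each bears one cyano group. Two bonds form, C1-C3 and N4-C7, and the product is a five-membered ring made of C1, N5, N4, C7 and C3.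

The forecaster reasoned that partner A should give up electrons mainly through C1. It pictured the highest filled orbital of partner A with its largest lobe on C1. It thought the methyl and phenyl groups would raise that orbital further. The forecaster argued that the two cyano groups would pull the lowest empty orbital of partner B down and make C3 and C7 open to attack. The forecaster judged the height of the barrier above the complex of the two partners from that match alone. It reasoned that N4 would be the weaker donor. It expected the N4-C7 bond to trail C1-C3 at the transition state, with the second bond closing only as charge moved around the ring. It expected N4-C7 to be the longer of the two forming distances at that point. The forecaster concluded that a step so exothermic and so strongly controlled by charge would have an early transition state with long forming bonds.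

The frontier orbitals of the two partners can be set side by side. Partner A has the HOMO of partner A at -5.4 eV at B3LYP-D3(BJ)/def2-SVP, and partner B has the LUMO of partner B at -3.3 eV at B3LYP-D3(BJ)/def2-SVP. The gap from the HOMO of partner A to the LUMO of partner B at B3LYP-D3(BJ)/def2-SVP, 2.1 eV, is smaller than the gap from the HOMO of partner B to the LUMO of partner A at B3LYP-D3(BJ)/def2-SVP, 7.6 eV. How many stages does the path have? Along the path the bonds change in one stage.

Energies come next. Energies are given in electronic energy at ωB97M-V/def2-TZVP//B3LYP-D3(BJ)/def2-SVP in the gas phase and a barrier is counted from the complex of the two partners, unless something else is named. Over the whole step the ring closure brings a reaction energy of -49.7 kcal/mol between the minima at the two ends of the path, in electronic energy at ωB97M-V/def2-TZVP//B3LYP-D3(BJ)/def2-SVP in the gas phase. The climb can be split into what the partners pay to distort and what they get back from each other. The 14.5 kcal/mol of electronic energy to distort partner A, the 12.5 kcal/mol of electronic energy to distort partner B and the electronic interaction energy of -24.9 kcal/mol between them add up to the barrier of 2.1 kcal/mol in electronic energy above the separated molecules at B3LYP-D3(BJ)/def2-SVP in the gas phase. For the step itself the calculation finds a barrier of 9.5 kcal/mol above the complex of the two partners, in electronic energy at ωB97M-V/def2-TZVP//B3LYP-D3(BJ)/def2-SVP in the gas phase. The blind forecast of 9.0 kcal/mol for the barrier in electronic energy above the complex of the two partners at ωB97M-V/def2-TZVP//B3LYP-D3(BJ)/def2-SVP in the gas phase was 0.5 kcal/mol too low, which counts as a hit.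

Now the geometry of the saddle point, one forming bond at a time. The carbon-carbon bond that closes the ring comes out with C1-C3 at 1.52 Å at the product end of the path and C1-C3 at 2.24 Å at the transition state. The forecast of 2.20 Å for C1-C3 was 0.04 Å too short, which counts as a hit. The nitrogen-carbon bond on the other side of the ring has N4-C7 at 1.44 Å at the product end of the path and N4-C7 at 2.29 Å at the transition state. The forecast of 2.70 Å for N4-C7 was 0.41 Å too long.

A second measure of the saddle point comes from the bonding itself: by bond order is meant the Wiberg bond order in the IAO basis, by charge the IAO charge, at B3LYP-D3(BJ)/def2-SVP. The two new bonds show a C1-C3 bond order of 0.28 at the transition state and an N4-C7 bond order of 0.25. Among the bonds already in place the optimised structure has a C1-N5 bond order of 1.24, a C3-C7 bond order of 2.22 and an N5-N4 bond order of 2.32. C1-C3 stands at 29% of its change in bond order, and N4-C7 stands at 22% of its change in bond order. On average the two forming bonds stand at 25% of their change in bond order. The blind forecast that the transition state would be early holds: this is an early transition state.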